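In `O=[C:3]1O[CH2:6][CH:8](O)[O:2]1>>O[CH:8]=[O:2].O=[C:3]1O[CH2:6]1` the bond C6-C3 has to form, and the bonds C8-C6 and C3-O2 have to break.

A carbon-carbon bond forms, a carbon-carbon bond breaks, a carbon-oxygen bond breaks and a carbon-oxygen single bond becomes a double bond: this pattern the step shares with the other members of its class, steps that start from one molecule, all from two public data sets, all recomputed alike. Membership goes by the changing bonds and by which of them share an atom, not by what else the molecule bears; the largest member has 10 non-hydrogen atoms.

The reactant `O=[C:3]1O[CH2:6][CH:8](O)[O:2]1` is a cyclic carbonate, a five-membered ring of C3, C6, C8, O2 and one further oxygen that links C3 to C6. C3 is the carbonyl carbon of the ring: it bears a carbonyl oxygen outside the ring, O2 and the further ring oxygen. C6 is a methylene group, bonded to the further ring oxygen and to C8. C8 carries one hydrogen and a hydroxy group beside its bonds to C6 and O2. O2 bridges C8 and C3. C6-C3 forms, while C8-C6 and C3-O2 break, so the ring is lost and the molecule comes apart into two products. C8-O2 rises to a double bond. At the saddle point the reacting atoms C3, C6, C8 and O2 form a ring of four atoms. New in `[O:2]=[CH:8]O`, formic acid, is the carbonyl group at C8, with O2 as its carbonyl oxygen. New in `O=[C:3]1[CH2:6]O1`, an alpha-lactone, is the three-membered ring of C3, C6 and the oxygen between them.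

The geometries come from B3LYP-D3(BJ)/def2-SVP; the barriers, electronic energies in the gas phase, count from the minimum at the reactant end of the path. 94.1 kcal/mol at B3LYP/def2-SVP, 94.2 kcal/mol at B3LYP-D3(BJ)/def2-SVP: this step's barrier moves by +0.1 kcal/mol between the two. In its class, 107 steps computed alike, the same change comes to -1.2 kcal/mol in the median and to between -2.2 kcal/mol and -0.3 kcal/mol in eight of ten: this step lies over the upper end of that span. A next step of this class computed alike: its barrier at B3LYP/def2-SVP plus the class's median, give or take 1.0 kcal/mol, is what to expect at B3LYP-D3(BJ)/def2-SVP: it held in eight of ten or more of these steps. If nothing is added, this step's barrier at B3LYP/def2-SVP is 0.1 kcal/mol off the one at B3LYP-D3(BJ)/def2-SVP; the class's median added gives a sum of 92.9 kcal/mol, 1.3 kcal/mol away: outside the allowance; for this one step adding the median widens the miss. The 107 steps counted include this step.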